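How far is the reaction energy of this step corrected, and which way?

Start with the groups on the reacting atoms in `O=C[C:5]#[N+:6][S-:3].C[C:4](C)=[CH:2]CC#N>>C[C:4]1(C)[C:5](C=O)=[N:6][S:3][C@@H:2]1CC#N`: C5 bears a formyl group, C4 bears two methyl groups, and C2 bears one hydrogen and a cyanomethyl group.

The step drawn here, read from left to right, is a 1,3-dipolar cycloaddition of a nitrile sulfide to an alkene.

On the left stand two molecules. The nitrile sulfide is a chain of three atoms, C5, N6 and S3, with a formal plus charge on N6 and a formal minus charge on S3. Its two ends, C5 and S3, take the new bonds, and the middle atom, N6, takes none. The alkene has its double bond between C4 and C2, and the two ends of that bond differ as drawn: C4 carries no hydrogen, C2 carries one.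

On the right stands one molecule, and it has no formal charges. It holds a five-membered ring in which sulfur and nitrogen are neighbours. Two bonds form. C5-C4 forms between the carbon end of the nitrile sulfide and the alkene carbon with the methyl groups, and S3-C2 forms between the sulfur end and the alkene carbon with the hydrogen. C4-C2 drops to a single bond. C5-N6 is drawn as a triple bond on the left and as a double bond on the right. C4 is now a quaternary carbon, and C2 is a stereocentre, drawn with one defined configuration.

Energies, geometries and harmonic frequencies alike come from B3LYP-D3(BJ)/def2-SVP, gas phase; both reaction energies are taken between the separate, relaxed molecules of the two sides, the reactant side's energy being taken off the product side's; throughout this class two molecules become one.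

This step's reaction energy is -48.6 kcal/mol in electronic energy and -44.3 kcal/mol with zero-point energy: a correction of +4.3 kcal/mol.

The correction is a change in zero-point energy, the energy that every vibration keeps even at absolute zero: two molecules end as one, so free motion has turned into further vibrations, and the product side holds more zero-point energy.

Taking every class together, over 22,029 computed steps in which two molecules become one, none larger than 28 non-hydrogen atoms, the correction has a median of +4.5 kcal/mol, and four in five lie between +3.4 kcal/mol and +5.6 kcal/mol; where no class is known, add 4.5 kcal/mol to the electronic reaction energy and keep a margin of 1.1 kcal/mol. That count is mostly of cycloadditions, though, and a whole class of any kind can lie outside its margin.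

Set apart as this class, 792 counted steps show a median correction of +3.8 kcal/mol, with +3.3 kcal/mol to +4.6 kcal/mol for four in five; this step lies inside that range.

On a further step of the class the estimate of the reaction energy with zero-point energy is its electronic reaction energy plus 3.8 kcal/mol, give or take 0.8 kcal/mol (how far that range reaches from its median); both margins are on the correction between the two kinds of energy, neither on the level's own error.

On this step, by the count of molecules alone, -48.6 kcal/mol plus 4.5 kcal/mol gives -44.1 kcal/mol, 0.2 kcal/mol from the computed -44.3 kcal/mol: inside the count's margin of 1.1 kcal/mol.

With the class known, -48.6 kcal/mol plus 3.8 kcal/mol comes to -44.8 kcal/mol, which leaves 0.5 kcal/mol to the computed -44.3 kcal/mol, inside the class's margin of 0.8 kcal/mol; on this step the rule by the count of molecules is the closer of the two. With the geometries unchanged, a better level, ωB97M-V/def2-TZVP, gives this step an electronic reaction energy of -57.7 kcal/mol.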